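The step `Br[C:7]#[N+:1][O-:9].C[C:4](C)=[CH:2]c1ccc(Cl)cc1>>C[C:4]1(C)[O:9][N:1]=[C:7](Br)[C@@H:2]1c1ccc(Cl)cc1` has to make two new bonds, C7-C2 and O9-C4. No bond breaks outright in the drawing. C7-N1 goes from a triple bond to a double bond, and C2-C4 drops to a single bond. C7 carries the bromine, C2 carries a hydrogen and the chlorophenyl ring, and C4 carries two methyl groups. The new carbon-carbon bond joins the bromine-bearing carbon to the ring-bearing alkene carbon, O9 bonds to the carbon with the two methyl groups, and the product holds a five-membered ring of O9, N1, C7, C2 and C4. The step drawn here, read from left to right, is a 1,3-dipolar cycloaddition of a nitrile oxide to an alkene.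

At the saddle point of this step the reacting atoms form a ring of five atoms. That saddle point and the minima on both sides were optimised at B3LYP-D3(BJ)/def2-SVP in the gas phase, and every further level here is a single point on those same geometries. How high is the barrier on these structures, how much energy does the step release, and how far do the numbers differ from one level to the next?

Energies are given in electronic energy at B3LYP-D3(BJ)/def2-SVP in the gas phase and a barrier is counted from the separated molecules, unless something else is named. The calculation arrives at a barrier of 4.4 kcal/mol at B3LYP-D3(BJ)/def2-SVP in the gas phase, in electronic energy, above the separated molecules. The whole step comes with a -52.0 kcal/mol reaction energy at B3LYP-D3(BJ)/def2-SVP in the gas phase, in electronic energy, between the separate, relaxed molecules of the two sides.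

The next single point keeps the basis set of the geometry's own level and yields a barrier of 14.0 kcal/mol at B3LYP/def2-SVP//B3LYP-D3(BJ)/def2-SVP in the gas phase, in electronic energy, above the separated molecules, alongside a -42.6 kcal/mol reaction energy at B3LYP/def2-SVP//B3LYP-D3(BJ)/def2-SVP in the gas phase, in electronic energy, between the separate, relaxed molecules of the two sides. With B3LYP-D3(BJ)/def2-SVP as the reference, B3LYP/def2-SVP//B3LYP-D3(BJ)/def2-SVP gives a barrier, counted from the separated molecules, that is 9.6 kcal/mol higher, in electronic energy in the gas phase.

Another functional and another basis set come next, with a barrier of 8.8 kcal/mol at M06-2X/6-31G(d)//B3LYP-D3(BJ)/def2-SVP in the gas phase, in electronic energy, above the separated molecules and a -63.3 kcal/mol reaction energy at M06-2X/6-31G(d)//B3LYP-D3(BJ)/def2-SVP in the gas phase, in electronic energy, between the separate, relaxed molecules of the two sides. With B3LYP-D3(BJ)/def2-SVP as the reference, M06-2X/6-31G(d)//B3LYP-D3(BJ)/def2-SVP gives a barrier, counted from the separated molecules, that is 4.4 kcal/mol higher, in electronic energy in the gas phase.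

The remaining two single points share one basis set. The first of them yields a barrier of 7.7 kcal/mol at PBE0-D3(BJ)/def2-TZVP//B3LYP-D3(BJ)/def2-SVP in the gas phase, in electronic energy, above the separated molecules, alongside a -55.7 kcal/mol reaction energy at PBE0-D3(BJ)/def2-TZVP//B3LYP-D3(BJ)/def2-SVP in the gas phase, in electronic energy, between the separate, relaxed molecules of the two sides. With B3LYP-D3(BJ)/def2-SVP as the reference, PBE0-D3(BJ)/def2-TZVP//B3LYP-D3(BJ)/def2-SVP gives a barrier, counted from the separated molecules, that is 3.3 kcal/mol higher, in electronic energy in the gas phase. The second yields a barrier of 9.4 kcal/mol at ωB97M-V/def2-TZVP//B3LYP-D3(BJ)/def2-SVP in the gas phase, in electronic energy, above the separated molecules, alongside a -60.4 kcal/mol reaction energy at ωB97M-V/def2-TZVP//B3LYP-D3(BJ)/def2-SVP in the gas phase, in electronic energy, between the separate, relaxed molecules of the two sides. With B3LYP-D3(BJ)/def2-SVP as the reference, ωB97M-V/def2-TZVP//B3LYP-D3(BJ)/def2-SVP gives a barrier, counted from the separated molecules, that is 5.0 kcal/mol higher, in electronic energy in the gas phase.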